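How high is the barrier of this step, and on what does the quoted figure depend? The structures are `CC[C:9](=[C:1]=[O:10])[C:6](C)=[O:8].[CH:3]#[CH:5]>>CC[c:9]1[c:1](=[O:10])[cH:5][cH:3][o:8][c:6]1C`. C9 carries an ethyl group and is double-bonded to the ketene carbon C1, which bears O10. C9 is also bonded to C6, which carries a methyl group and the ketone oxygen O8. C3 and C5 of the alkyne each carry one hydrogen. The step drawn here, read from left to right, is a [4+2] cycloaddition of an alpha-oxoketene with an alkyne to a 4H-pyran-4-one. Two bonds form, O8-C3 and C1-C5. The drawn product has a six-membered ring.

From the structures one would expect the ketene carbon C1 to be very electrophilic. The forecaster reasoned that the conjugated acyl group should already hold the four-atom unit near the geometry needed for ring closure, and that the conformational price should be small. The forecaster judged the alkyne a poor partner, with no group to polarise its pi system. The forecaster concluded that the barrier should exceed that of activated partners. For the overall energy, the forecaster argued that two pi bonds would be traded for two sigma bonds. The forecaster also reasoned that a reactive ketene would be consumed and a stable conjugated ring would form, so the step should be strongly downhill.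

Energies are given in electronic energy at ωB97M-V/def2-TZVP//B3LYP-D3(BJ)/def2-SVP in the gas phase, unless something else is named, and a barrier is counted from the separated molecules. The calculation gives a 25.0 kcal/mol barrier in electronic energy above the separated molecules at ωB97M-V/def2-TZVP//B3LYP-D3(BJ)/def2-SVP in the gas phase. The blind forecast of 27.0 kcal/mol for the barrier in electronic energy above the separated molecules at ωB97M-V/def2-TZVP//B3LYP-D3(BJ)/def2-SVP in the gas phase lies 2.0 kcal/mol over the calculated value and counts as a hit.

The same saddle point can be quoted in other kinds of energy. Zero-point energy brings a 26.3 kcal/mol barrier in electronic energy with zero-point energy above the separated molecules at ωB97M-V/def2-TZVP//B3LYP-D3(BJ)/def2-SVP in the gas phase. Enthalpy brings a 25.2 kcal/mol barrier in enthalpy above the separated molecules at ωB97M-V/def2-TZVP//B3LYP-D3(BJ)/def2-SVP in the gas phase. The free energy comes next, with a 37.0 kcal/mol barrier in free energy (harmonic, 1 atm) above the separated molecules at ωB97M-V/def2-TZVP//B3LYP-D3(BJ)/def2-SVP in the gas phase. The treatment of low modes yields a 36.9 kcal/mol barrier in free energy (low modes after Grimme, 1 atm) above the separated molecules at ωB97M-V/def2-TZVP//B3LYP-D3(BJ)/def2-SVP in the gas phase. For dissolved species the standard state of a free energy is a concentration of a mole per litre. That standard state brings a 35.1 kcal/mol barrier in free energy (harmonic, 1 M) above the separated molecules at ωB97M-V/def2-TZVP//B3LYP-D3(BJ)/def2-SVP in the gas phase. With the low modes treated as well, the calculation has a 35.0 kcal/mol barrier in free energy (low modes after Grimme, 1 M) above the separated molecules at ωB97M-V/def2-TZVP//B3LYP-D3(BJ)/def2-SVP in the gas phase.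

All of these counts began at the separated molecules. The two partners also form a complex at the reactant end of the path, and this minimum is a second starting point. From it the calculation has a 27.1 kcal/mol barrier in electronic energy above the complex of the two partners at ωB97M-V/def2-TZVP//B3LYP-D3(BJ)/def2-SVP in the gas phase. The free energy from the same zero shows a 30.1 kcal/mol barrier in free energy (harmonic, 1 M) above the complex of the two partners at ωB97M-V/def2-TZVP//B3LYP-D3(BJ)/def2-SVP in the gas phase.

Where does the step lead? The path has a reaction energy in electronic energy between the minima at the two ends of the path at ωB97M-V/def2-TZVP//B3LYP-D3(BJ)/def2-SVP in the gas phase that comes to -57.2 kcal/mol. The same path has a reaction energy in electronic energy between the minima at the two ends of the path at B3LYP-D3(BJ)/def2-SVP in the gas phase that comes to -62.8 kcal/mol. The two sides have a reaction energy in electronic energy between the separate, relaxed molecules of the two sides at ωB97M-V/def2-TZVP//B3LYP-D3(BJ)/def2-SVP in the gas phase that comes to -59.3 kcal/mol. The blind forecast of -60.0 kcal/mol for the reaction energy in electronic energy between the separate, relaxed molecules of the two sides at ωB97M-V/def2-TZVP//B3LYP-D3(BJ)/def2-SVP in the gas phase lies 0.7 kcal/mol under the calculated value and counts as a hit.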